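Two bonds have to be made in `C/[CH:3]=[S+:9]/[O-:1].CO[CH:7]=[CH2:2]>>CO[C@@H:7]1[C@@H:3](C)[S:9][O:1][CH2:2]1`: C3-C7 forms and O1-C2 forms, while the double bonds C3-S9 and C7-C2 each drop to a single bond. The step drawn here, read from left to right, is a 1,3-dipolar cycloaddition of a sulfine (a thiocarbonyl oxide) to an alkene. This sulfine has two forms, and this step starts from the one with the larger group on carbon across from the oxygen; its barrier and reaction energy count from that form alone. In the sulfine `C/[CH:3]=[S+:9]/[O-:1]`, C3 carries a methyl group and one hydrogen and is doubly bonded to S9, which bears a formal positive charge; S9 also holds O1, which bears a formal negative charge. The alkene `[CH2:2]=[CH:7]OC` has a methoxy group and one hydrogen on C7, and C2 is its methylene end. In the uncharged five-membered ring of the product `CO[C@H:7]1[CH2:2][O:1][S:9][C@@H:3]1C`, C3 bears the methyl group and one hydrogen between S9 and C7, C7 bears the methoxy group and one hydrogen, and C2 is a ring methylene bonded to O1. C3 and C7 are both stereocentres in the product as drawn. One level throughout, B3LYP-D3(BJ)/def2-SVP, geometries and harmonic frequencies included; 298.15 K, ideal gases at 1 atm each; in this class two molecules meet at the saddle point; each barrier is taken from the separated molecules. This step's numbers are for its exo transition state, which lies above the endo one. The Gibbs free energy of activation is the electronic barrier plus the changes in zero-point energy and thermal enthalpy, plus the entropy term, which is minus the temperature times the change in entropy. +13.6 kcal/mol: that is the correction of this step, whose barrier is 15.4 kcal/mol in electronic energy and 29.0 kcal/mol in free energy. Two molecules become one unit at the saddle point, so free motion turns into vibration: the entropy term alone comes to +13.0 kcal/mol. Counted over 491 of the class's steps, the correction has a median of +14.9 kcal/mol; the middle four fifths reach from +14.0 kcal/mol to +15.8 kcal/mol; the step told here lies under that range. An estimate for a further step of the class: its electronic barrier and 14.9 kcal/mol on top, give or take 0.9 kcal/mol; at least four counted steps in five bear that out. Here: 15.4 kcal/mol plus 14.9 kcal/mol makes 30.3 kcal/mol, against 29.0 kcal/mol computed: 1.3 kcal/mol apart, outside the margin. Oxidised sulfur needs a larger basis than def2-SVP. B3LYP-D3(BJ)/def2-SVP puts this step's electronic barrier too low: on the same geometries ωB97M-V/def2-TZVP gives 26.9 kcal/mol.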